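Notes to self on a forecast made from structures alone. What the forecaster could see: the drawn reactant and products, the list of bonds that change, the method and the medium. What it could not see: any length, bond order or energy from the calculation.

The reaction is `C=[C:4](C(C)N)[CH2:5][NH2:8]>>[NH2+:8]=[CH-:5].C=[CH:4]C(C)N`. The reactant `C=[C:4](C(C)N)[CH2:5][NH2:8]` carries an aminomethyl group on the alkene carbon C4: C5 is bonded to C4, to H5 and to N8. On the product side there are two molecules, `[NH2+:8]=[CH-:5]` and `C=[CH:4]C(C)N`. Reading the drawings side by side, C5-C4 breaks, C5-H5 breaks, and C4-H5 forms. The reacting atoms C4, C5 and H5 make a ring of three atoms at the transition state.

Now the reasoning of the forecast. The forecaster reasoned that a strong carbon-carbon bond is given up while one bond to hydrogen is only swapped for another, and that a carbene is created on top. It reasoned that the lone pair on N8 would stabilise that carbene, so the products should lie high above the reactant but not extremely so. The forecaster argued that the same stabilisation should make the carbene a reluctant partner in the reverse insertion, so the way back should have a barrier of its own. The forward barrier was expected to be the two contributions stacked on each other. The forecaster thought that the second amino group and the terminal methylene would matter little for this. From the large energy cost the forecaster concluded that the transition state should be late. It expected C5-C4 to be strongly stretched there. It expected H5 to be largely handed over, with a distance to C4 only slightly beyond an ordinary bond from carbon to hydrogen.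

Bond orders (Wiberg, IAO basis) and IAO charges are ours, at B3LYP-D3(BJ)/def2-SVP on the geometries of the RGD1 data set. The saddle point and the energies are that set's own: electronic energies at B3LYP-D3/TZVP in the gas phase, each side as the set optimised it, each molecule on its own. The set assigned the saddle point to this reaction with a trained classifier, and it reports no path followed from it at a DFT level.

Geometry of the three-atom ring comes before the energies in these notes. For the bond that takes up the hydrogen, the optimised saddle point has a C4-H5 distance of 1.43 Å at the transition state. On that distance: the forecast of 1.22 Å for C4-H5 came out 0.21 Å too short. For contrast with the bond that gives the hydrogen up, C5-H5 at the transition state, 1.21 Å, is shorter than C4-H5, 1.43 Å. The carbon-carbon separation is the next item, and the structure shows a C5-C4 distance of 2.26 Å at the transition state. The forecast of 2.10 Å for C5-C4 came out 0.16 Å too short.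

The bond orders describe the same picture in another currency. At C5, the bond order of C5-C4 at the transition state, 0.48, is smaller than that of C5-H5, 0.62. The saddle point also has C4-H5 with a bond order of 0.31 at the transition state and C5-N8 with a bond order of 1.38.

Energies next. The computed balance between the two sides is a reaction energy of 55.2 kcal/mol. For the other direction the data set has a 20.4 kcal/mol reverse barrier above the separate products. The forward climb comes out as a barrier of 75.6 kcal/mol above the reactant. As for the height: the blind forecast of 95.0 kcal/mol for the barrier came out 19.4 kcal/mol too high.

Finally, how far each bond has changed at the saddle point, expressed as a share of its change between reactant and product. For the two bonds to H5: C4-H5 has made 33% of its change in bond order at the transition state, and C5-H5 has made 33% of its change in bond order. For the carbon-carbon bond, C5-C4 has made 52% of its change in bond order. C5-C4 is further along than C5-H5 at the transition state. Averaged over the ring, the three forming and breaking bonds have made 39% of their change in bond order on average at the transition state. Where that places the saddle point: the blind forecast that the transition state would be late does not hold: the saddle point is early.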